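`CC(C)(C)OC[C:2]#[CH:5].C[S:3][OH:7]>>CC(C)(C)OC/[CH:2]=[CH:5]/[S@:3](C)=[O:7]`

`COC(C[C:2]#[CH:5])OC.C[S:3][OH:7]>>COC(C/[CH:2]=[CH:5]/[S@:3](C)=[O:7])OC`

Taken from left to right as drawn, each of the two reactions is a syn addition of a sulfenic acid to an alkyne over five centres, giving the vinyl sulfoxide.

The single change between the two structures is one group on the alkyne: the tert-butoxy member carries a tert-butoxy group where the dimethoxymethyl member carries a dimethoxymethyl group. The left-hand side of each reaction holds two molecules: the terminal alkyne, with C2 and C5 joined by a triple bond, and the sulfenic acid, whose S3 bears a methyl group and O7, and whose O7 bears H7. The right-hand side holds one molecule, the vinyl sulfoxide. In both reactions the right-hand side has two bonds that the left-hand side lacks, C2-H7 and C5-S3, and O7-H7 is lost. C2-C5, a triple bond on the left-hand side, is a double bond on the right-hand side, and S3-O7 goes from a single to a double bond as drawn. The changed group stands on neither C2 nor C5. On both sides of each reaction it is attached to the methylene carbon bonded to C2, one carbon away from C2 and two from C5. In the tert-butoxy member its oxygen atom makes that attachment; in the dimethoxymethyl member its central carbon does.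

The four numbers rest on the structures optimised at B3LYP-D3(BJ)/def2-SVP, on which the harmonic frequencies are computed at the same level; only the kind of energy changes; level and medium stay B3LYP-D3(BJ)/def2-SVP and the gas phase; for both members the reaction energy is taken between the separate, relaxed molecules of the two sides, right-hand side less left-hand side; two reaction energies within 1.0 kcal/mol of each other are too close to call; otherwise the more negative one is named as the lower; the conditions behind a free energy are an ideal gas at 1 atm for each molecule, and 298.15 K; two molecules end as one in both reactions: translation and rotation are given up for vibration, a loss of entropy that the free energy counts and the electronic energy does not.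

The reaction energies in electronic energy are -29.0 kcal/mol (the tert-butoxy member) and -26.8 kcal/mol (the dimethoxymethyl member): a difference of 2.2 kcal/mol, and the tert-butoxy member lies lower.

In free energy the tert-butoxy member shows a reaction energy of -14.3 kcal/mol, the dimethoxymethyl member one of -11.3 kcal/mol: the tert-butoxy member is lower in reaction energy by 3.0 kcal/mol.

Run the dimethoxymethyl member's reaction forwards and the tert-butoxy member's backwards, on paper: the energy of that exchange is the dimethoxymethyl member's reaction energy less the tert-butoxy member's.

As the kind of energy changes, the tert-butoxy member's reaction energy shifts by +14.7 kcal/mol, the dimethoxymethyl member's by +15.5 kcal/mol; the difference reads +2.2 kcal/mol in electronic energy and +3.0 kcal/mol in free energy and so changes by 0.8 kcal/mol.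

For this class the count runs over 279 pairs, which draw on 200 reactions: one reaction energy shifts by 14.5 kcal/mol and a pair's difference by 0.4 kcal/mol (median sizes); in eight pairs out of ten the difference changes by 0.7 kcal/mol at most; a lower member is named in electronic energy in 191 pairs; in free energy that member stays lower in 178, gives way in none, and the call is too close in 13; this pair is one of the pairs counted for the class.

Given a further pair from this class, the difference in free energy can be put equal to the one in electronic energy, a rule that is off by 0.7 kcal/mol or less eight times out of ten; the ranking is kept in 178 of 191 ranked pairs; one reaction energy alone shifts by 14.5 kcal/mol in the median, at least double the 0.4 kcal/mol of a difference; the accuracy of the harmonic treatment is not what these counts test.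

This pair: a change of 0.8 kcal/mol in the difference, outside the 0.7 kcal/mol that covers eight pairs in ten; and the tert-butoxy member keeps the lower reaction energy from electronic energy to free energy.

How often such an estimate holds was counted on some computed cases of the class; for further cases it may hold less often.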